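`C[n:7]1[n:2][c:9](-c2ccc(F)cc2)[o:3][c:4]1=O`

Bonds to track, by label: C9-O3 and N7-C4, plus C9-N2, C4-O3 and N2-N7, all in `C[n:7]1[n:2][c:9](-c2ccc(F)cc2)[o:3][c:4]1=O>>C[N-:7][N+:2]#[C:9]c1ccc(F)cc1.O=[C:4]=[O:3]`. The step drawn here, read from left to right, is a loss of carbon dioxide from a 1,3,4-oxadiazol-2(3H)-one to a nitrile imine.

Start with the reactant, `C[n:7]1[n:2][c:9](-c2ccc(F)cc2)[o:3][c:4]1=O`. It is one five-membered ring; going round it, the atoms are N7, N2, C9, O3 and C4, and C4 closes back onto N7. Now each position. N7 carries the methyl group and is bonded to N2 and C4. N2 carries no substituent and, with the bonds written out as localised, has its double bond to C9. C9 carries the aryl group, a benzene ring with fluorine para to the attachment point, and its third ring-side contact is O3. O3 is the ring oxygen, bridging C9 and C4. C4 is a carbonyl carbon: it carries an oxygen outside the ring, and its other two neighbours are O3 and N7.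

Note to self: two bonds break, C9-O3 and N7-C4. Both are ring bonds, and they are opposite each other in the sense that cutting both splits the ring into two pieces. One piece is N7, N2 and C9 with their substituents. The other is O3 and C4 with the carbonyl oxygen. No bond forms between atoms that were unconnected in the reactant. One molecule goes in, and two come out.

The new things in the products: C4-O3 is a double bond in `O=[C:4]=[O:3]`, so C4 bears two double-bonded oxygens. In `C[N-:7][N+:2]#[C:9]c1ccc(F)cc1`, C9-N2 is a triple bond, N2 bears a formal positive charge, and N7 bears a formal negative charge beside its methyl group. N2-N7 is drawn single on both sides of the arrow.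

B3LYP-D3(BJ)/def2-SVP for energies, geometries and harmonic frequencies alike, an ideal gas at 298.15 K and 1 atm; in this class one molecule passes through the saddle point, and barriers count from the reactant at its lowest located minimum. A Gibbs free energy of activation adds to the electronic barrier the changes in zero-point energy, thermal enthalpy and, times minus the temperature, entropy. A correction of -4.5 kcal/mol leads from 54.9 kcal/mol in electronic energy to 50.4 kcal/mol in free energy. By itself the entropy term is -2.0 kcal/mol: on one molecule's way to the saddle point, translation and nearly all rotation stay as they were. Four in five of 83 counted reactions of the class show a correction from -5.7 kcal/mol to -4.2 kcal/mol, median -5.0 kcal/mol; here it lies inside that range. What to try on a further reaction of the class: take off 5.0 kcal/mol, allow a margin of 0.8 kcal/mol; at least four cases in five stayed inside that. What the median correction gives here, 49.9 kcal/mol, misses the computed 50.4 kcal/mol by 0.5 kcal/mol: inside the margin.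

How often such an estimate holds was counted on some computed cases of the class; for further cases it may hold less often.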